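The case under discussion is the reaction `C[CH:2]=[CH2:1].C[CH2:8][NH:6]N>>C/[CH:8]=[N:6]\N.C[CH2:2][CH3:1]`. The forecaster thought first of a cyclic transfer of two hydrogens through a single transition state. The drawing itself gives the atoms: N6 bears H6, and C8 bears H8. The bonds C2-H8 and C1-H6 form, while H8-C8 and H6-N6 break. C8-N6 rises to a double bond, and C2-C1 drops to a single bond. Read around the ring, the six reacting atoms run C2, H8, C8, N6, H6 and C1.

The forecaster reasoned that the cost should sit chiefly in H8-C8, since a bond of that kind beside an amino nitrogen would be only modestly weakened. It reasoned that breaking H8-C8 would cost considerably more than breaking a second bond to nitrogen. A barrier well above that of a donor working through nitrogen alone was expected. The forecaster pictured both hydrogens roughly midway between the atoms they leave and the atoms they reach. It thought that H6-N6 should be stretched somewhat less, being the easier bond to break and the more polar. H8-C8 was thought to be the harder to break, and that bond should be stretched more. The forecaster concluded that the transition state should be central, because one transfer would lag the other and the exothermicity would be moderate.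

The calculation treats the two molecules as a pair: partner A is `C[CH2:8][NH:6]N`, which bears H6, N6, H8 and C8, and partner B is `[CH2:1]=[CH:2]C`, which bears C1 and C2. Unless something else is named, an energy here is an electronic energy at B3LYP-D3(BJ)/def2-SVP in the gas phase, and a barrier is counted from the separated molecules. The path has a single stage, and its saddle point has a single imaginary frequency of 1642i cm-1. The overall balance is a reaction energy in electronic energy between the separate, relaxed molecules of the two sides at B3LYP-D3(BJ)/def2-SVP in the gas phase that comes to -18.0 kcal/mol. How high is the climb? The 49.5 kcal/mol of electronic energy to distort partner A, the 14.8 kcal/mol of electronic energy to distort partner B and the electronic interaction energy of -30.2 kcal/mol between them add up to the barrier of 34.1 kcal/mol in electronic energy above the separated molecules at B3LYP-D3(BJ)/def2-SVP in the gas phase. The blind forecast of 38.0 kcal/mol for the barrier in electronic energy above the separated molecules at B3LYP-D3(BJ)/def2-SVP in the gas phase came out 3.9 kcal/mol too high.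

For the orbitals of the separated molecules, the gap from the HOMO of partner B to the LUMO of partner A, 8.3 eV, is larger than the gap from the HOMO of partner A to the LUMO of partner B, 6.5 eV. Bonds and charges need their terms defined: bond orders are Wiberg bond orders in the IAO basis and charges are IAO charges. Across the pair, partner A has given up 0.12 e of charge at the transition state, and partner B has taken up 0.12 e of charge at the transition state.

Now the bond from H8 to C8. Its course runs from H8-C8 measuring 1.11 Å at the reactant end of the path to H8-C8 measuring 1.28 Å at the transition state. The forecast of 1.40 Å for H8-C8 came out 0.12 Å too long. On the nitrogen side of the ring, the path runs from H6-N6 measuring 1.02 Å at the reactant end of the path to H6-N6 measuring 1.31 Å at the transition state. The forecast of 1.30 Å for H6-N6 came out 0.01 Å too short, which counts as a hit. But the guess that H8-C8 would be stretched more than H6-N6 did not hold. The two forming bonds, for their part, show C2-H8 measuring 1.48 Å and C1-H6 measuring 1.35 Å.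

The breaking pair has H8-C8 with a bond order of 0.57 and H6-N6 with a bond order of 0.47. The forming pair has C2-H8 with a bond order of 0.37 and C1-H6 with a bond order of 0.46. The skeleton between them has C8-N6 with a bond order of 1.26 and C2-C1 with a bond order of 1.35. Along the path C1-H6 and C2-H8 change together.

How far has each bond come? On the breaking side, H8-C8 has made 40% of its change in bond order at the transition state, and H6-N6 has made 49% of its change in bond order. On the forming side, C2-H8 has made 39% of its change in bond order, and C1-H6 has made 48% of its change in bond order. On average the four forming and breaking bonds stand at 44% of their change in bond order. The blind forecast that the transition state would be central holds: the saddle point is central. B3LYP-D3(BJ)/def2-SVP puts this step's barrier too low: on the same geometries ωB97M-V/def2-TZVP gives 44.5 kcal/mol.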